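`Fc1ccccc1C(c1ccccc1F)[S@@H+:6][SiH2-:2]>>Fc1ccccc1C(c1ccccc1F)[S:6][SiH3:2]`

`Clc1cccc(C(c2cccc(Cl)c2)[S@H+:6][SiH2-:2])c1>>Clc1cccc(C(c2cccc(Cl)c2)[S:6][SiH3:2])c1`

Taken from left to right as drawn, each of the two reactions is a shift of a hydrogen from sulfur to silicon in the Lewis adduct of a silylene with a single thiol molecule, the second half of the insertion into the S-H bond, computed in the gas phase.

Same in both reactions: all the drawn bond changes involve three named atoms, S6, Si2 and H6. Left-hand side, each member: one molecule with Si2 bonded to S6. S6 bears a formal positive charge and holds H6, plus a carbon carrying two aryl rings and one hydrogen. Si2 bears a formal negative charge and holds two hydrogens. Right-hand side, each member: again one molecule, this time with no formal charges. S6 has just two neighbours, Si2 and that carbon, and Si2 holds three hydrogens, one of them the former H6. In both members the right-hand side has the new bond Si2-H6, and S6-H6 is gone.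

Now the one changed group, the halogen on the rings. The 2-fluorophenyl member has two 2-fluorophenyl rings on the carbon bonded to S6, with each fluorine on the ring position next to the ring carbon attached to that central carbon. The 3-chlorophenyl member has two 3-chlorophenyl rings on that carbon, with a single ring carbon between each chlorine-bearing ring carbon and the ring carbon attached to that central carbon. On both sides of each reaction the halogen sits on neither S6 nor Si2, and next to neither: counted along the bonds, each fluorine is four bonds from S6 and each chlorine five.

The four reaction energies are electronic energies, computed at B3LYP-D3(BJ)/def2-SVP; reactants and products keep their gas-phase structures, and the solvent model is applied to these in a single-point calculation; a difference of 1.0 kcal/mol or less is too close to call; above that, the lower reaction energy is the more negative or less positive one; right-hand side less left-hand side, taken between the reactant and the product, each at its lowest located minimum: that is either member's reaction energy.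

In the gas phase the reaction energy of the 2-fluorophenyl member is -42.7 kcal/mol and that of the 3-chlorophenyl member -44.6 kcal/mol: the 3-chlorophenyl member is lower in reaction energy by 1.9 kcal/mol.

The 2-fluorophenyl member has a reaction energy of -39.8 kcal/mol in a conductor-like polarizable continuum model of acetonitrile, the 3-chlorophenyl member one of -39.7 kcal/mol; with a difference of 0.1 kcal/mol no lower member is named.

Run the 3-chlorophenyl member's reaction forwards and the 2-fluorophenyl member's backwards, on paper: the energy of that exchange is the 3-chlorophenyl member's reaction energy less the 2-fluorophenyl member's.

The 2-fluorophenyl member's reaction energy shifts by +2.9 kcal/mol between the gas phase and the conductor-like model of acetonitrile; the 3-chlorophenyl member's shifts by +4.9 kcal/mol; the difference between the two changes by 2.0 kcal/mol, from -1.9 kcal/mol to +0.1 kcal/mol.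

For 123 counted pairs from 117 reactions of the class, one reaction energy shifts by 4.3 kcal/mol and a pair's difference by 0.5 kcal/mol (median sizes); in eight pairs out of ten the difference changes by 0.9 kcal/mol at most; ranking is possible in the gas phase for 60 pairs: in the conductor-like model of acetonitrile the ranking comes out the same in 38, opposite in none, too close to call in 22; this pair was itself counted for the class.

Looking ahead to the next pair of this class, the difference in the gas phase is kept as the estimate in the conductor-like model of acetonitrile, with 0.9 kcal/mol either way covering eight cases out of ten; in 38 of the 60 ranked pairs the lower member stays the same; single reaction energies are shifted at least twice as much, 4.3 kcal/mol against 0.5 kcal/mol in the median; whether the continuum model is right in itself, these counts do not say.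

The rule, applied to this pair, misses by 2.0 kcal/mol, outside the 0.9 kcal/mol allowed; the 3-chlorophenyl member lies lower in the gas phase, while in the conductor-like model of acetonitrile no lower member can be named.

How often such an estimate holds was counted on some computed cases of the class; for further cases it may hold less often.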